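Which bonds do you have to make and break, atom by atom, in this reaction: `CN(C)C(=O)[CH:3]=[N+:1]=[N-:6].N#C[C:4]#[C:9]C#N>>CN(C)C(=O)[C@H:3]1[N:1]=[N:6][C:9](C#N)=[C:4]1C#N`?

The step drawn here, read from left to right, is a 1,3-dipolar cycloaddition of a diazo compound to an alkyne.

You have to make C3-C4 and N6-C9. And what has to break? No pair of atoms comes apart: C3-N1 drops to a single bond, and C4-C9 goes from a triple bond to a double bond.

What are the molecules on the left? One is the diazo compound. Its C3 carries one hydrogen and a dimethylamide group, attached through the carbonyl carbon, and is double-bonded to N1. N1 has the formal positive charge, and N6, the terminal nitrogen, has the formal negative charge. The other molecule is the alkyne, with C4 and C9 as its two triple-bonded carbons, and each of them carries a cyano group.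

And on the right? You have one neutral molecule, a ring of five atoms in the order C3, N1, N6, C9, C4, with no formal charge on N1 or N6. C3 is now a ring carbon with four different neighbours: its hydrogen, the dimethylamide group, N1 and C4. The drawing fixes its configuration.

The energies are electronic, in the gas phase; the two levels differ in how the energy is computed, not in the structures: the geometries are those of B3LYP-D3(BJ)/def2-SVP; each reaction energy is taken between the separate, relaxed molecules of the two sides.

At M06-2X/def2-TZVP this step's reaction energy is -43.9 kcal/mol; at ωB97M-V/def2-TZVP it is -50.1 kcal/mol: the reaction energy shifts by -6.2 kcal/mol.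

Within the class, over 479 counted steps, the same change of level shifts the reaction energy by -5.3 kcal/mol in the median, by -6.2 kcal/mol to -4.4 kcal/mol in eight of ten; this step, one of those counted, lies at the lower end of that span.

With a further step of this class in hand, its reaction energy at M06-2X/def2-TZVP less 5.3 kcal/mol stands for the one at ωB97M-V/def2-TZVP, with a margin of 0.9 kcal/mol, that span's farthest reach from its median; what the margin covers is the shift's spread among the counted steps, not the error of either level.

This step by the rule: -43.9 kcal/mol less 5.3 kcal/mol comes to -49.2 kcal/mol, against -50.1 kcal/mol at ωB97M-V/def2-TZVP, 0.9 kcal/mol away, inside the margin.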